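`CC(C)/[CH:4]=[S+:9]/[O-:3].C/[CH:6]=[CH:8]/C(F)(F)F>>CC(C)[C@H:4]1[S:9][O:3][C@@H:6](C)[C@@H:8]1C(F)(F)F`

`CC(C)/[CH:4]=[S+:9]/[O-:3].CC/[CH:8]=[CH:6]/C>>CC[C@@H:8]1[C@@H:4](C(C)C)[S:9][O:3][C@H:6]1C`

The two reactions shown share their class: either one, taken from left to right as drawn, is a 1,3-dipolar cycloaddition of a sulfine (a thiocarbonyl oxide) to an alkene.

The trifluoromethyl member and the ethyl member differ in a single group: C8 of the alkene bears the group that gives each member its name. The left-hand side of each reaction holds two molecules. One is the same sulfine in both members, in which C4 carries an isopropyl group and a hydrogen atom and is double-bonded to a positively charged S9, and S9 in turn carries the negatively charged O3. The other is an open-chain alkene with a C6-C8 double bond, C6 bearing a methyl group. The right-hand side of each reaction holds one molecule, a neutral five-membered ring running C4, S9, O3, C6, C8 and back to C4. Two bonds stand there that the left-hand side lacks: C4-C8 forms between the two molecules, and O3-C6 forms between them as well. No bond is lost outright. C4-S9 drops to a single bond, C8-C6 drops to a single bond, and the formal charges on S9 and O3 are gone. The varied group sits directly on C8 on both sides: on the left on an alkene carbon, on the right on the ring carbon joined to C4 and C6, an atom whose bonds change in each reaction.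

One definition serves both members: right-hand side less left-hand side, taken between the separate, relaxed molecules of the two sides; lower means more negative or less positive, and a lower member is named only where the two differ by more than 1.0 kcal/mol; neither the kind of energy nor the medium changes: each number is an electronic reaction energy in the gas phase; at neither level is a structure relaxed again: reactants and products stand as optimised at B3LYP-D3(BJ)/def2-SVP. For the reaction energy at M06-2X/def2-TZVP the calculation returns -39.3 kcal/mol for the trifluoromethyl member and -36.6 kcal/mol for the ethyl member: the trifluoromethyl member is lower in reaction energy by 2.7 kcal/mol. At ωB97M-V/def2-TZVP, -39.1 kcal/mol is computed as the reaction energy of the trifluoromethyl member, -36.3 kcal/mol as that of the ethyl member: a difference of 2.8 kcal/mol, and the trifluoromethyl member lies lower. Run the ethyl member's reaction forwards and the trifluoromethyl member's backwards, on paper: the energy of that exchange is the ethyl member's reaction energy less the trifluoromethyl member's. From M06-2X/def2-TZVP to ωB97M-V/def2-TZVP, +0.2 kcal/mol is the shift of the trifluoromethyl member's reaction energy and +0.3 kcal/mol that of the ethyl member's; with its sign, the difference is +2.7 kcal/mol before and +2.8 kcal/mol after the change, 0.1 kcal/mol apart. Within the class (480 counted pairs from 376 reactions), a pair's difference changes by a median of 0.3 kcal/mol, against 0.6 kcal/mol for a reaction energy alone, both as sizes; in eight pairs out of ten the change is 0.7 kcal/mol or less; of 354 pairs with a lower member at M06-2X/def2-TZVP, that member is still the lower at ωB97M-V/def2-TZVP in 334, the other one in none, and the call is too close in 20; that count includes this pair. For a pair of the class that was not counted, the difference at M06-2X/def2-TZVP serves as the estimate at ωB97M-V/def2-TZVP, to within 0.7 kcal/mol eight times out of ten; the ranking is kept in 334 of 354 ranked pairs; for a single reaction energy the median shift is 0.6 kcal/mol, two times the difference's 0.3 kcal/mol or more; the accuracy of either level is not what these counts test. The rule, applied to this pair, misses by 0.1 kcal/mol, within the 0.7 kcal/mol allowed; the ranking is the same both times: the trifluoromethyl member lies lower at M06-2X/def2-TZVP and at ωB97M-V/def2-TZVP.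

How often such an estimate holds was counted on some computed cases of the class; for further cases it may hold less often.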